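`COc1ccc([C:5]#[N+:1][CH-:3][C:4](C(F)(F)F)=[CH2:9])cc1`

Notes on this one, starting with what is drawn. C5 carries a benzene ring with a methoxy group para to the point of attachment, and C5 is triple-bonded to N1, which bears the formal plus charge. N1 is joined to C3, a carbon with one hydrogen and the formal minus charge. C3 is joined to C4. C4 holds the trifluoromethyl group and a double bond to C9, a methylene end. The chain therefore runs C5, N1, C3, C4, C9, with the aryl group at one end and the methylene at the other, and the trifluoromethyl group stands on the atom next to that methylene.

The step as drawn: `COc1ccc([C:5]#[N+:1][CH-:3][C:4](C(F)(F)F)=[CH2:9])cc1>>COc1ccc([C:5]2=[N:1][CH:3]=[C:4](C(F)(F)F)[CH2:9]2)cc1`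

As drawn, from left to right, this step is a 1,5-electrocyclisation of a C-vinyl nitrile ylide.

C5-C9 is the new bond. In the drawing, C4-C9 drops to a single bond, C3-C4 rises to a double bond and C5-N1 drops to a double bond. The product as drawn holds a five-membered ring with one nitrogen in it, and both formal charges are gone from the right-hand side. The aryl group stays on C5, the trifluoromethyl group stays on C4, and C9 now sits in the ring between them.

Now the calculation. Unless the sentence names something else, read every energy as electronic energy at B3LYP-D3(BJ)/def2-SVP in the gas phase and every barrier as measured from the minimum at the reactant end of the path. The bond orders are of Wiberg's kind, in the IAO basis. Along the path the bonds change in one stage.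

Where does the transition state lie? The transition state is reached at 34% of the stretch of the path in which the bonds change.

How high does it stand? The computed climb is a barrier of 11.3 kcal/mol at B3LYP-D3(BJ)/def2-SVP in the gas phase, in electronic energy, above the minimum at the reactant end of the path, next to a barrier of 9.2 kcal/mol at ωB97M-V/def2-TZVP//B3LYP-D3(BJ)/def2-SVP in the gas phase, in electronic energy, above the minimum at the reactant end of the path.

How far has the new bond come at that saddle point? Early or late is judged here by the bond order: the forming bond has come 25% of its way at the transition state (early under 40%, late over 60%), which makes it early; the place on the way, in per cent of the stretch, is a second measure.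

Now look at C5 and C9 on the way down. 50% of the way along the stretch of the path in which the bonds change, the electronic energy at B3LYP-D3(BJ)/def2-SVP in the gas phase lies 8.6 kcal/mol above the minimum at the reactant end of the path; C5-C9 measures 2.25 Å (bond order 0.53).

Where along the stretch does C5-C9 pass the middle of its change? C5-C9 reaches half of its change at 52% of the stretch of the path in which the bonds change.

Stay with the same pair of atoms, C5 and C9, for the next point. 96% of the way along the stretch of the path in which the bonds change, the electronic energy at B3LYP-D3(BJ)/def2-SVP in the gas phase lies 24.4 kcal/mol below the minimum at the reactant end of the path; C5-C9 measures 1.68 Å (bond order 0.94).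

From the point at 96% of that stretch the energy has 19.2 kcal/mol yet to fall to the minimum at the product end of the path. The calculation gives the step a -43.6 kcal/mol reaction energy at B3LYP-D3(BJ)/def2-SVP in the gas phase, in electronic energy, between the minima at the two ends of the path. With the geometries unchanged, a better level, ωB97M-V/def2-TZVP, gives this step a reaction energy of -51.4 kcal/mol.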